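`CS(=O)(=O)[N:7]=[N+:9]=[N-:6].COC[CH:3]=[C:2](C)C`

One thing changes between the two reactions in front of you: the group on N7. In one azide it is methylsulfonyl, in the other cyanomethyl. Here is the methylsulfonyl member, `CS(=O)(=O)[N:7]=[N+:9]=[N-:6].COC[CH:3]=[C:2](C)C>>COC[C@@H:3]1[N:7](S(C)(=O)=O)[N:9]=[N:6][C:2]1(C)C`, and here is the cyanomethyl member, `N#CC[N:7]=[N+:9]=[N-:6].COC[CH:3]=[C:2](C)C>>COC[C@H:3]1[N:7](CC#N)[N:9]=[N:6][C:2]1(C)C`. Both share one partner, `COC[CH:3]=[C:2](C)C`, and you can read the bond changes straight off the drawings. Two bonds form, N7-C3 and N6-C2, and the three nitrogens end up with the two alkene carbons in a ring of five atoms.

Now look at where the change sits. N7 is one of the atoms that gains a bond, and the varied group hangs directly on it. N6, at the other end of the azide, carries no group at all. C3 carries the methoxymethyl group and C2 the two methyl groups, in both members. What do you want to know, then? How high is the barrier in each member? Does swapping the group touch the new bond at N7, the new bond at N6, or both? And where does each step end?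

Energies are given in electronic energy at ωB97M-V/def2-TZVP//B3LYP-D3(BJ)/def2-SVP in the gas phase and a barrier is counted from the separated molecules, unless something else is named. Take the barrier. In the calculation, from the cyanomethyl member to the methylsulfonyl member the barrier in electronic energy above the separated molecules at ωB97M-V/def2-TZVP//B3LYP-D3(BJ)/def2-SVP in the gas phase goes up by 2.7 kcal/mol, from 14.7 kcal/mol to 17.4 kcal/mol. For comparison, the barrier in electronic energy above the separated molecules at B3LYP-D3(BJ)/def2-SVP in the gas phase for the cyanomethyl member, 7.4 kcal/mol, and that for the methylsulfonyl member, 8.0 kcal/mol, are about the same.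

Now go to the transition states, and keep one convention in mind: bond orders are Wiberg bond orders in the IAO basis, at B3LYP-D3(BJ)/def2-SVP. How far along is each member when it reaches the saddle point? The transition state is early in both members.

The group stands on N7. The bond to ask about next is N7-C3, the new bond at that atom. Has it moved between the members? The two members are about the same in the N7-C3 distance and the mean share of their change in bond order that the two forming bonds have made, all at the transition state.

Then turn to N6-C2, the new bond at the other end of the azide, two bonds away from the group. How do the two new bonds stand inside each member? N6-C2 at the transition state of the cyanomethyl member, 2.16 Å, is shorter than N7-C3, 2.21 Å. In the other member, N7-C3 at the transition state of the methylsulfonyl member, 2.22 Å, is longer than N6-C2, 2.08 Å. And across the pair? N6-C2 at the transition state of the cyanomethyl member, 2.16 Å, is longer than that bond at the transition state of the methylsulfonyl member, 2.08 Å.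

How evenly do the two bonds change? The synchronicity at the transition state of the methylsulfonyl member, 0.87, is smaller than that at the transition state of the cyanomethyl member, 0.93.

Where does the step end? Each member closes to its five-membered ring, `COC[C@@H]1N(S(C)(=O)=O)N=NC1(C)C` for methylsulfonyl and `COC[C@H]1N(CC#N)N=NC1(C)C` for cyanomethyl. As computed, the reaction energy in electronic energy between the separate, relaxed molecules of the two sides at ωB97M-V/def2-TZVP//B3LYP-D3(BJ)/def2-SVP in the gas phase for the methylsulfonyl member, -34.7 kcal/mol, is higher than that for the cyanomethyl member, -38.0 kcal/mol.

And how does the barrier go with the N6-C2 distance at the transition state?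

In this pair the lower barrier in electronic energy above the separated molecules at ωB97M-V/def2-TZVP//B3LYP-D3(BJ)/def2-SVP in the gas phase goes with the longer N6-C2 distance at the transition state.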